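Ring of atoms to keep in view: at the saddle point of `[CH2:2]=[S+:3][O-:1].C[C:9]#[C:8]c1cccc(C#N)c1>>C[C:9]1=[C:8](c2cccc(C#N)c2)[CH2:2][S:3][O:1]1`, the reacting atoms C2, S3, O1, C9 and C8 form a ring of five atoms. The step drawn here, read from left to right, is a 1,3-dipolar cycloaddition of a sulfine (a thiocarbonyl oxide) to an alkyne.

Now the partners, one at a time. The sulfine is `[CH2:2]=[S+:3][O-:1]`, a chain of three heavy atoms: C2, S3, O1. C2 is a methylene end, with two hydrogens and a double bond to S3. S3 is drawn with a formal plus charge, O1 with a formal minus charge, and a single bond joins the two. This partner carries no substituent beyond the two hydrogens on C2.

The alkyne is `C[C:9]#[C:8]c1cccc(C#N)c1`. Its triple bond runs between C8 and C9. C9 carries a methyl group. C8 carries a benzene ring directly, and that ring has a cyano group meta to C8. So the two alkyne carbons differ as drawn: one bears a methyl group, the other an aryl ring. The cyano group stands on the ring, and none of its atoms is a reacting atom.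

The product is `C[C:9]1=[C:8](c2cccc(C#N)c2)[CH2:2][S:3][O:1]1`. Reading it round from O1: O1 is bonded to C9, C9 is double-bonded to C8, C8 is bonded to C2, C2 is bonded to S3, and S3 is bonded back to O1.

Note what that takes. Two bonds form. C2-C8 is the new bond from the methylene end to the aryl-bearing alkyne carbon. O1-C9 is the new bond from the oxygen to the methyl-bearing alkyne carbon. C2-S3 drops to a single bond. C8-C9 goes from the triple bond of the alkyne to the double bond of the product. No bond breaks as drawn. S3 and O1 carry no formal charge in the product, and S3 ends up with two neighbours, C2 and O1.

The substituents stay where they were. In the product the methyl group is on C9, next to O1, and the benzene ring with its cyano group is on C8, next to C2.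

Energies are electronic, at B3LYP-D3(BJ)/def2-SVP in the gas phase, counted from the complex of the two partners; how far a bond has come means the share made of its change in Wiberg bond order between the path's two ends. This step's barrier is 21.1 kcal/mol and its reaction energy -55.3 kcal/mol. The saddle point in numbers: C2-C8 2.22 Å (bond order 0.33) and O1-C9 2.14 Å (bond order 0.30). At the saddle point the two forming bonds have come 30% of their way on the mean; its class, 405 steps computed alike, has a median of 30%, with eight of ten from 28% to 31%: this step lies at that median. Cut in two at their median reaction energy, -57.5 kcal/mol, these steps stand so: the more downhill half has its saddle points at a median of 29%, the other half at 30%: within a point of each other: in this class the two halves do not part; this step is of the less downhill half. Its class beside two others computed alike, in the order of their median reaction energies; each gives that median and the median of how far the bonds have come at the saddle points: this step's class, 405 steps: -57.5 kcal/mol, 30%; a transfer of two hydrogens from an amine borane to a carbonyl group, 97 steps: -15.3 kcal/mol, 38%; a 1,3-dipolar cycloaddition of nitrous oxide to an alkene, 71 steps: +0.9 kcal/mol, 42%. Eight of ten or more of the steps of this step's class keep within 2 points of its median; allow for as much on a next step of the class. The def2-SVP basis is too small for the bonds of oxidised sulfur. On the same geometries the more reliable ωB97M-V/def2-TZVP gives this step a barrier of 27.6 kcal/mol and a reaction energy of -46.4 kcal/mol. At ωB97M-V/def2-TZVP the median reaction energy for this step's class would be about -50 kcal/mol in place of -57.5 kcal/mol. At ωB97M-V/def2-TZVP the median reaction energy for the 1,3-dipolar cycloaddition of nitrous oxide to an alkene would be about -5 kcal/mol in place of +0.9 kcal/mol, so over half of the steps counted for it are downhill, not uphill.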